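The forecaster had only the drawing to work from: the two structures, the list of bonds that change, the level, the medium and the question asked. It saw no energy, no length and no charge from the calculation.

The step on the page is `COC[C:9]#[N+:5][S-:1].FC(F)(F)[C:4]#[CH:2]>>COC[c:9]1[n:5][s:1][cH:2][c:4]1C(F)(F)F`. The step drawn here, read from left to right, is a 1,3-dipolar cycloaddition of a nitrile sulfide to an alkyne. Partner A is `COC[C:9]#[N+:5][S-:1]`, which bears S1, N5 and C9, and partner B is `[CH:2]#[C:4]C(F)(F)F`, which bears C2 and C4.

Read the drawing atom by atom. In partner A a methoxymethyl group hangs on C9, C9 is triple-bonded to N5, and S1 stands on N5 as the end atom, with a formal plus on N5 and a formal minus on S1. In partner B the trifluoromethyl group stands on C4, and C2 is the other end of the triple bond and carries the hydrogen. C4 and C2 have no bond to partner A yet. Two bonds form, C9-C4 and S1-C2, in the same step. The product holds a five-membered ring with sulfur and nitrogen next to each other, and the methoxymethyl and trifluoromethyl groups stay on neighbouring ring carbons.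

From there the forecaster reasoned that partner A should be an unstable dipole with a small frontier gap. It reasoned that the trifluoromethyl group would make the alkyne electron poor. The forecaster concluded that the barrier from the complex of the partners should be low. It expected an early transition state, with both forming bonds still long. The forecaster reasoned that sulfur should form a longer bond than carbon, so that S1-C2 should stay the longer of the two distances at the transition state. It guessed one figure for the barrier and one for each of those two lengths.

Now to the calculation, and to the height of the climb. As a ground rule for this account, the level is ωB97M-V/def2-TZVP//B3LYP-D3(BJ)/def2-SVP in the gas phase and the energies are given in electronic energy, unless something else is named; a barrier is counted from the complex of the two partners. In the calculation, on the geometries optimised at B3LYP-D3(BJ)/def2-SVP, the saddle point's and those of the minima on both sides, the barrier in electronic energy above the complex of the two partners in the gas phase comes to 8.4 kcal/mol at B3LYP-D3(BJ)/def2-SVP, 8.7 kcal/mol at B3LYP-D3(BJ)/6-31G(d), 9.3 kcal/mol at B3LYP-D3(BJ)/def2-TZVP, 11.9 kcal/mol at ωB97X-D/6-311+G(d,p) and 10.9 kcal/mol at ωB97M-V/def2-TZVP. The blind forecast of 9.0 kcal/mol for the barrier in electronic energy above the complex of the two partners at ωB97M-V/def2-TZVP//B3LYP-D3(BJ)/def2-SVP in the gas phase lies 1.9 kcal/mol under the calculated value and counts as a hit.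

Next comes the geometry at the top of the climb. The optimised structure has C9-C4 measuring 2.38 Å at the transition state; the forecast of 2.25 Å for C9-C4 is 0.13 Å shorter than the calculated value and counts as a hit. The sulfur side of the ring-to-be shows S1-C2 measuring 2.69 Å. The forecast of 2.45 Å for S1-C2 is 0.24 Å shorter than the calculated value. Turning to the product end, the two new bonds come to C9-C4 measuring 1.44 Å at the product end of the path and S1-C2 measuring 1.72 Å. The whole step has a reaction energy in electronic energy between the minima at the two ends of the path at ωB97M-V/def2-TZVP//B3LYP-D3(BJ)/def2-SVP in the gas phase that comes to -87.6 kcal/mol.

What does it cost to get the partners into their transition-state shapes? The electronic distortion energy of partner B at B3LYP-D3(BJ)/def2-SVP in the gas phase, 8.2 kcal/mol, is smaller than that of partner A, 9.5 kcal/mol. On the other side of the ledger stands an electronic interaction energy of -17.4 kcal/mol between the two distorted partners at the transition state at B3LYP-D3(BJ)/def2-SVP in the gas phase.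

Next, the bonds themselves. By bond order is meant the Wiberg bond order in the IAO basis, by charge the IAO charge, at B3LYP-D3(BJ)/def2-SVP. How far have they come at the top of the climb? The two new bonds show a C9-C4 bond order of 0.20 at the transition state and an S1-C2 bond order of 0.25. The two triple bonds of the drawing stand at a C9-N5 bond order of 2.24 and a C4-C2 bond order of 2.61. C9-C4 has covered 16% of the way to its product bond order, and S1-C2 has covered 19% of the way to its product bond order. On average the two forming bonds stand at 18% of their change in bond order. The same structure has a synchronicity of 0.92 at the transition state, and at the transition state, S1-C2 and C9-C4 are about equally far along. Charge has moved as well: partner A has given up 0.12 e of charge at the transition state, and partner B has taken up 0.12 e of charge at the transition state. Seen along its whole length, the path runs in one stage. On the place of the saddle point along that path: the blind forecast that the transition state would be early holds: the saddle point is early.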